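At the reactant end of the path, before any bond has started to change, the step is drawn as `CO[C:2](=[O:6])[C@H:9](C)[Si:7](C)(C)C>>CO/[C:2]([O:6][Si:7](C)(C)C)=[CH:9]\C`. As drawn, from left to right, this step is a 1,3-shift of a silyl group from carbon to oxygen.

The reactant, `CO[C:2](=[O:6])[C@H:9](C)[Si:7](C)(C)C`, is a methyl ester of propanoic acid with a trimethylsilyl group on its alpha carbon. C2 is the carbonyl carbon, and it holds three neighbours: the methoxy group, the doubly bonded O6 and C9. C9 is the alpha carbon. It holds one hydrogen, one methyl group, Si7 and C2, and it is drawn as a stereocentre. Si7 holds three methyl groups and C9. O6 is a carbonyl oxygen with C2 as its sole neighbour, and at this end of the path it has no bond to silicon.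

The product, `CO/[C:2]([O:6][Si:7](C)(C)C)=[CH:9]\C`, is a silyl ketene acetal. It is an isomer of the reactant: one molecule goes in, one comes out, and every atom stays. C2 now holds the methoxy group and O6 through single bonds, and it is doubly bonded to C9. O6 stands between C2 and Si7. C9 holds one hydrogen and one methyl group beside its double bond, and it is a stereocentre no longer.

Four bonds are involved in the change between these two structures. The new bond Si7-O6 forms. The bond Si7-C9 breaks. C9-C2 rises to a double bond. C2-O6 drops to a single bond. The silicon atom thus moves across the three-atom chain of C9, C2 and O6, and it carries its three methyl groups along.

The remaining groups are bystanders as drawn. The methoxy group stays on C2, next to both C9 and O6, and the methyl group and the hydrogen stay on C9. The bonds to these groups appear in neither the list of bonds formed nor the list of bonds broken. The reacting atoms are therefore Si7, C9, C2 and O6, and the groups around them are one methoxy group, one methyl group, one hydrogen and the three methyl groups on silicon.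

Counted from the minimum at the reactant end of the path, the energies are electronic, at B3LYP-D3(BJ)/def2-SVP in the gas phase; how far a bond has come is measured by the share made of its change in Wiberg bond order from end to end of the path. The step has a barrier of 38.0 kcal/mol and a reaction energy of +6.2 kcal/mol. The saddle point in numbers: Si7-O6 1.95 Å (bond order 0.41) and Si7-C9 2.34 Å (bond order 0.34). On the mean the two forming and breaking bonds have come 57% of their way at the saddle point; the 136 steps of its class computed alike show a median of 54%, eight of ten between 52% and 55%: this step lies over the upper end of that span. Cut in two at their median reaction energy, -7.9 kcal/mol, these steps stand so: the more downhill half has its saddle points at a median of 53%, the other half at 54%: within a point of each other: in this class the two halves do not part; this step is of the less downhill half. Three classes computed alike, in the order of their median reaction energies, each with that median and with the median of how far the bonds have come at its saddle points: a 1,3-dipolar cycloaddition of a sulfine (a thiocarbonyl oxide) to an alkyne, 633 steps: -56.9 kcal/mol, 30%; a six-electron ring closure of a dienylketene to a cyclohexa-2,4-dienone, 118 steps: -28.6 kcal/mol, 27%; this step's class, 136 steps: -7.9 kcal/mol, 54%. Within 2 points of the median of this step's class: there lie eight of ten or more of its steps, and so much a next step of the class has to allow for. At the more reliable ωB97M-V/def2-TZVP the median reaction energy for the 1,3-dipolar cycloaddition of a sulfine to an alkyne would be about -49 kcal/mol in place of -56.9 kcal/mol.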